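`C[c:6]1[c:4](N)[n:2]o[cH:9]1`

Student: How high is the barrier for closing C9-N2 across this ring, and what does the transition state look like?

Tutor: Begin with what the forecaster could see. It had the two drawn structures, `C[c:6]1[cH:9]o[n:2][c:4]1N` and `CC1=C(N)N2O[C@@H]12`, the list of bonds that change, and the method to be used. It had no energy, no length and no bond order from the calculation.

The drawings themselves say this. The reactant is a five-membered ring holding an oxygen next to N2, with an amino group on C4, a methyl group on C6 and a hydrogen on C9. In the product C9-N2 forms. That bond cuts the old ring into a four-membered ring and a three-membered ring that share the new bond. The oxygen stays bonded to both N2 and C9.

From there the forecaster reasoned that the flat conjugated ring would have to give up its special stabilisation. It thought that building two small rings and a pyramidal nitrogen would be costly as well. The product should therefore lie high above the reactant. The forecaster argued that the two substituents would do next to nothing for the barrier. It expected a very high barrier, of the kind it associated with turning such rings into their bent valence isomers. For so costly a step the forecaster pictured a late transition state, with the new bond mostly made. The distance across the ring should then stand closer to its value in the product than to its value in the flat ring.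

Now the calculation, starting with geometry. The reacting atoms form a ring of three atoms at the saddle point, and the optimised structure there has C9-N2 at 1.86 Å at the transition state. The end point of that contraction is C9-N2 at 1.44 Å at the product end of the path. On this distance, the blind forecast of 1.85 Å for C9-N2 at the transition state is 0.01 Å shorter than the calculated value and counts as a hit.

A length alone does not tell how much bond is there. A word on definitions: the bond orders are of Wiberg's kind, in the IAO basis and the charges are IAO charges, at B3LYP-D3(BJ)/def2-SVP. The saddle point carries a C9-N2 bond order of 0.44 at the transition state, and C9-N2 stands at 37% of its change in bond order. The neighbouring ring bonds show a C4-C6 bond order of 1.42 and a C4-N2 bond order of 1.08. Along the path the bonds change in one stage. As to where the saddle point lies on the path, the blind forecast that the transition state would be late does not hold: the saddle point is early.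

Then the energies, and their convention comes with them: the level is ωB97M-V/def2-TZVP//B3LYP-D3(BJ)/def2-SVP in the gas phase and the energies are given in electronic energy, unless something else is named; a barrier is counted from the minimum at the reactant end of the path. The two ends of the path are separated by a reaction energy of 66.8 kcal/mol in electronic energy between the minima at the two ends of the path at ωB97M-V/def2-TZVP//B3LYP-D3(BJ)/def2-SVP in the gas phase. The climb to the saddle point comes out as a barrier in electronic energy above the minimum at the reactant end of the path at ωB97M-V/def2-TZVP//B3LYP-D3(BJ)/def2-SVP in the gas phase that comes to 93.0 kcal/mol. The blind forecast of 68.0 kcal/mol for the barrier in electronic energy above the minimum at the reactant end of the path at ωB97M-V/def2-TZVP//B3LYP-D3(BJ)/def2-SVP in the gas phase lies 25.0 kcal/mol under the calculated value.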